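In `FC(F)[C:8]#[N+:5][N-:1]c1ccccc1.C1C[C:6](=[O:9])C1>>FC(F)[C:8]1=[N:5][N:1](c2ccccc2)[C:6]2(CCC2)[O:9]1`, a difluoromethyl group sits on C8 of the nitrile imine and a phenyl ring sits on N1, while the two neighbours of the carbonyl carbon C6 in the ketone are methylene carbons of a four-membered ring. As drawn, from left to right, this step is a 1,3-dipolar cycloaddition of a nitrile imine to a carbonyl group. The nitrile imine `FC(F)[C:8]#[N+:5][N-:1]c1ccccc1` is a chain of C8, N5 and N1: a triple bond joins C8 to N5, N5 carries a formal positive charge, and N1, attached to N5 by a single bond, carries a formal negative charge. The difluoromethyl carbon bears one hydrogen and two fluorine atoms. The partner `[O:9]=[C:6]1CCC1` is cyclobutanone, a neutral ketone whose carbonyl group is the double bond between C6 and O9; the other three ring atoms are methylene carbons. Two bonds form: C8-O9 forms between the carbon end of the nitrile imine and the carbonyl oxygen, and N1-C6 forms between its nitrogen end and the carbonyl carbon. C8-N5 drops to a double bond, and O9-C6 drops to a single bond. New in the neutral product `FC(F)[C:8]1=[N:5][N:1](c2ccccc2)[C:6]2(CCC2)[O:9]1` is a five-membered ring of C8, N5, N1, C6 and O9, and C6 is a spiro centre shared with the four-membered ring. C8 now bears the difluoromethyl group and O9, N1 bears the phenyl ring and C6, and C6 bears O9, N1 and two methylene carbons. Both barriers count from the separated molecules, at B3LYP-D3(BJ)/def2-SVP, with geometries and harmonic frequencies of that level, as ideal gases at 298.15 K and 1 atm each; in this class two molecules meet at the saddle point. To the electronic barrier are added the changes in zero-point energy and thermal enthalpy and the entropy term, which is minus the temperature times the change in entropy. The correction of +13.8 kcal/mol carries this step's electronic barrier, 4.7 kcal/mol, to the barrier in free energy, 18.5 kcal/mol. Taken alone the entropy term amounts to +13.1 kcal/mol; joining two freely moving molecules into one unit at the saddle point trades translation and rotation for vibration. In the 60 steps counted for this class the median correction is +13.8 kcal/mol, four in five from +12.8 kcal/mol to +15.1 kcal/mol; this step's correction lies inside that range. The electronic barrier of a further step, raised by 13.8 kcal/mol, estimates the barrier in free energy; the margin, 1.3 kcal/mol, was enough for at least four in five counted steps. 4.7 kcal/mol plus 13.8 kcal/mol makes 18.5 kcal/mol; computed: 18.5 kcal/mol; the gap, 0.0 kcal/mol, lies inside the margin.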